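`Cl/[CH:9]=[CH:3]\[CH:6]=[CH2:4].O=C1C=CC(=O)[CH:7]=[C:2]1Cl`

Notes to self on this cycloaddition. The ring in which the bonds change runs C4, C6, C3, C9, C7, C2 and back to C4: at the saddle point the reacting atoms form a ring of six atoms, and the approach is exo. The whole step reads `Cl/[CH:9]=[CH:3]\[CH:6]=[CH2:4].O=C1C=CC(=O)[CH:7]=[C:2]1Cl>>O=C1C=CC(=O)[C@H:7]2[C@@H:9](Cl)[CH:3]=[CH:6][CH2:4][C@@:2]12Cl`.

Reading the structures. The diene is `Cl/[CH:9]=[CH:3]\[CH:6]=[CH2:4]`, four carbons in a row with a chlorine on the C9 end and a plain methylene end at C4. The partner is `O=C1C=CC(=O)[CH:7]=[C:2]1Cl`, a six-membered ring with two carbonyl groups; the double bond that takes part is the one where C2 bears a chlorine and C7 bears a hydrogen. The other ring double bond is drawn unchanged on both sides of the arrow.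

Two bonds form: C4-C2 is a new bond and C9-C7 is a new bond. Inside the diene, C4-C6 drops to a single bond and C3-C9 drops to a single bond, while C6-C3 rises to a double bond. In the partner, C2-C7 drops to a single bond. The outcome is `O=C1C=CC(=O)[C@:2]2(Cl)[CH2:4][CH:6]=[CH:3][C@H:9](Cl)[C@H:7]12`, two fused six-membered rings, with one chlorine on the ring-fusion carbon C2 and the other on C9, next to the fusion carbon C7.

Bookkeeping on the method: the saddle point and the minima on both sides were optimised at B3LYP-D3(BJ)/def2-SVP in the gas phase. Every other level is a single point on those geometries.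

Questions to keep open while reading on. How high is the barrier at the geometry's own level? What does each of the other levels give for this saddle point? By how much does each one differ from the geometry's own level, and in which direction?

Convention for everything below: energies are given in electronic energy at B3LYP-D3(BJ)/def2-SVP in the gas phase, unless something else is named, and a barrier is counted from the separated molecules.

Barriers, going through the levels by name: the barrier in electronic energy above the separated molecules in the gas phase, always with the saddle point and the minima on both sides as optimised at B3LYP-D3(BJ)/def2-SVP, comes to 17.4 kcal/mol at B3LYP-D3(BJ)/def2-SVP, 18.4 kcal/mol at B3LYP-D3(BJ)/6-31G(d), 21.5 kcal/mol at M06-2X/6-31G(d), 16.0 kcal/mol at PBE0-D3(BJ)/def2-SVP and 25.0 kcal/mol at ωB97X-D/6-311+G(d,p).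

Reaction energies next. At the geometry's own level the calculation finds a reaction energy of -43.0 kcal/mol in electronic energy between the separate, relaxed molecules of the two sides at B3LYP-D3(BJ)/def2-SVP in the gas phase. The same functional name with the other basis set has a reaction energy of -40.6 kcal/mol in electronic energy between the separate, relaxed molecules of the two sides at B3LYP-D3(BJ)/6-31G(d)//B3LYP-D3(BJ)/def2-SVP in the gas phase. Then comes a reaction energy of -45.7 kcal/mol in electronic energy between the separate, relaxed molecules of the two sides at M06-2X/6-31G(d)//B3LYP-D3(BJ)/def2-SVP in the gas phase. After that I have a reaction energy of -51.9 kcal/mol in electronic energy between the separate, relaxed molecules of the two sides at PBE0-D3(BJ)/def2-SVP//B3LYP-D3(BJ)/def2-SVP in the gas phase. The remaining entry is a reaction energy of -44.1 kcal/mol in electronic energy between the separate, relaxed molecules of the two sides at ωB97X-D/6-311+G(d,p)//B3LYP-D3(BJ)/def2-SVP in the gas phase.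

Now the shifts of the barrier, in the same order of levels. Set against B3LYP-D3(BJ)/def2-SVP, B3LYP-D3(BJ)/6-31G(d)//B3LYP-D3(BJ)/def2-SVP moves the barrier, counted from the separated molecules, by 1.0 kcal/mol, which counts as about the same, both in electronic energy in the gas phase. Set against B3LYP-D3(BJ)/def2-SVP, M06-2X/6-31G(d)//B3LYP-D3(BJ)/def2-SVP raises the barrier, counted from the separated molecules, by 4.1 kcal/mol, both in electronic energy in the gas phase. Set against B3LYP-D3(BJ)/def2-SVP, PBE0-D3(BJ)/def2-SVP//B3LYP-D3(BJ)/def2-SVP lowers the barrier, counted from the separated molecules, by 1.4 kcal/mol, both in electronic energy in the gas phase. Set against B3LYP-D3(BJ)/def2-SVP, ωB97X-D/6-311+G(d,p)//B3LYP-D3(BJ)/def2-SVP raises the barrier, counted from the separated molecules, by 7.6 kcal/mol, both in electronic energy in the gas phase.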